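In the reactant `CO[CH2:4][CH2:7][Se@@:1](C)=[O:3]`, C4 carries a methoxy group, H4 and one further hydrogen, and it is bonded to the methylene carbon C7. C7 carries two hydrogens and is bonded to Se1. Se1 carries a methyl group and O3, which is drawn doubly bonded to it, and the drawing specifies the configuration at selenium. The atoms that take part form a chain of five in the reactant: H4, C4, C7, Se1, O3. H4 stands at one end of this chain and O3 at the other, and C7 links C4 to Se1. The step as drawn is `CO[CH2:4][CH2:7][Se@@:1](C)=[O:3]>>CO[CH:4]=[CH2:7].C[Se:1][OH:3]`. The step drawn here, read from left to right, is a selenoxide syn elimination.

The left side holds a single molecule and the right side two, so the chain of five atoms is divided between two products. Five bonds between named atoms change. H4-C4 breaks, and C4 loses H4 to the oxygen on selenium. C7-Se1 breaks, and selenium is no longer attached to the two-carbon unit. H4-O3 forms, and O3, which bears no hydrogen in the reactant, now bears the former H4 and is drawn singly bonded to Se1 in `C[Se:1][OH:3]`, where Se1 bears the methyl group and O3. C4-C7 rises to a double bond in `[CH2:7]=[CH:4]OC`, where C4 bears the methoxy group and one hydrogen and C7 bears two hydrogens. The methoxy group and the methyl group on selenium are carried through unchanged, and none of their bonds stands among the five.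

B3LYP-D3(BJ)/def2-SVP, gas phase, for energies, geometries and harmonic frequencies alike; in this class one molecule passes through the saddle point, and both barriers count from the reactant at its lowest located minimum. Added here is the change in zero-point energy, the energy that a molecule's vibrations keep even at absolute zero. 20.6 kcal/mol in electronic energy, 16.9 kcal/mol with zero-point energy: a correction of -3.7 kcal/mol. Over 69 counted reactions of the class: a median of -3.6 kcal/mol, -3.9 kcal/mol to -3.3 kcal/mol for four in five. Taking 3.6 kcal/mol off the electronic barrier of each of these reactions gave the one with zero-point energy to within 0.3 kcal/mol in at least four cases in five: the margin to keep. 20.6 kcal/mol less 3.6 kcal/mol leaves 17.0 kcal/mol; computed: 16.9 kcal/mol; the gap, 0.1 kcal/mol, lies inside the margin. B3LYP-D3(BJ)/def2-SVP puts this step's electronic barrier too low: on the same geometries ωB97M-V/def2-TZVP gives 28.3 kcal/mol.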